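Bonds to make and break in `C[c:6]1[n:3][n:10][cH:11][n:9][n:2]1.C[C:7]#[C:8]C=O>>C[C@@:6]12[N:3]=[N:10][C@@H:11]([N:9]=[N:2]1)[C:8](C=O)=[C:7]2C`: C6-C7 and C11-C8 are the two new bonds on the product side, and no pair of atoms bonded on the left comes apart on the right. As drawn, from left to right, this step is a Diels-Alder reaction of an azine with an alkyne. The azine, `C[c:6]1[n:3][n:10][cH:11][n:9][n:2]1`, is a six-membered ring of four nitrogens and two carbons, with the nitrogens in adjacent pairs, N2 with N9 and N3 with N10. Its two carbons stand opposite each other in the ring: C6 carries a methyl group and C11 a hydrogen. The alkyne, `C[C:7]#[C:8]C=O`, has a methyl group on C7 and an aldehyde group on C8. The new bonds join the two methyl-bearing carbons, C6 and C7, and link the hydrogen-bearing C11 to the aldehyde-bearing C8. The product, `C[C:7]1=[C:8](C=O)[C@H:11]2[N:10]=[N:3][C@:6]1(C)[N:2]=[N:9]2`, is a single bicyclic molecule with C6 and C11 as bridgeheads, linked by three bridges of two atoms each: N3 and N10, N2 and N9, C7 and C8. C7-C8 drops from a triple to a double bond. C6-N2, C6-N3, N9-C11 and N10-C11 each drop to a single bond, and N2-N9 and N3-N10 each rise to a double bond. The product is drawn with defined stereochemistry at C6 and C11. Geometries, harmonic frequencies and energies are all computed at B3LYP-D3(BJ)/def2-SVP in the gas phase; in this class two molecules become one; each reaction energy is the difference between the separate, relaxed molecules of the two sides: what the product side has, less what the reactant side has. The electronic reaction energy of this step, -43.1 kcal/mol, becomes -39.3 kcal/mol with zero-point energy: the correction amounts to +3.8 kcal/mol. Joining two molecules into one turns part of their free motion into vibrations; each vibration holds zero-point energy even at absolute zero, and the product side carries more of that energy: the surplus is the correction. Leaving the class aside and counting all 30,156 computed steps in which two molecules become one, none larger than 28 non-hydrogen atoms, the correction has a median of +4.5 kcal/mol, and four in five lie between +3.4 kcal/mol and +5.6 kcal/mol; for a similar step of a class not counted here the rule by the count of molecules says: add 4.5 kcal/mol to its electronic reaction energy; margin 1.1 kcal/mol. That count is mostly of cycloadditions, though, and a whole class of any kind can lie outside its margin. In this one class 182 steps are counted: median correction +3.5 kcal/mol, four fifths of them between +3.0 kcal/mol and +3.9 kcal/mol; the step told here stands inside that range. For a further step of the class: add 3.5 kcal/mol to its electronic reaction energy to obtain the one with zero-point energy; margin 0.5 kcal/mol, that range's farthest reach from its median, which covers at least four in five of the counted steps; what the margin covers is the correction's spread, not the error of a reaction energy. On this step the rule by the count of molecules gives -38.6 kcal/mol against -39.3 kcal/mol computed: 0.7 kcal/mol apart, inside the count's margin of 1.1 kcal/mol. Worked with the class's median, -43.1 kcal/mol plus 3.5 kcal/mol comes to -39.6 kcal/mol, which lies 0.3 kcal/mol from the computed -39.3 kcal/mol, inside the class's margin of 0.5 kcal/mol; on this step the class's rule is the closer of the two.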